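`O=c1o[cH:1][c:6](C(F)(F)F)[cH:2][cH:5]1.CO[C:7]#[CH:8]>>CO[C:7]1=[CH:8][C@H:5]2C(=O)O[C@@H:1]1[C:6](C(F)(F)F)=[CH:2]2`

`O=c1o[cH:1][c:6](C(F)(F)F)[cH:2][cH:5]1.O=[N+]([O-])c1ccc([C:7]#[CH:8])cc1>>O=C1O[C@H:1]2[C:6](C(F)(F)F)=[CH:2][C@@H:5]1[CH:8]=[C:7]2c1ccc([N+](=O)[O-])cc1`

Read from left to right, both reactions drawn here are of one class: each is a Diels-Alder reaction of a 2-pyrone with an alkyne.

The two drawings differ at one place: the group on C7 of the alkyne, a methoxy group in the methoxy member and a 4-nitrophenyl group in the 4-nitrophenyl member. In the methoxy member an oxygen links C7 to a methyl group; in the 4-nitrophenyl member C7 is bonded to a benzene ring carbon, and the nitro group stands opposite that point of attachment on the ring. C7 is itself a reacting atom, and the changed group sits directly on it. The other alkyne carbon, C8, carries a hydrogen in both members.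

The pyrone is the same in both members. It is a six-membered ring holding one oxygen and a carbonyl group. C1 is bonded to the ring oxygen, C5 to the carbonyl carbon, and the trifluoromethyl group stands on C6, next to C1. The diene runs C1, C6, C2, C5.

Two bonds form, C5-C8 and C1-C7, and none breaks. C2-C6 rises to a double bond, while C5-C2 and C6-C1 each drop to a single bond. C8-C7, a triple bond in the alkyne, is a double bond in the product. Each product is a bicycle with bridgeheads C1 and C5, joined by three bridges of two atoms each: the ring oxygen with the carbonyl carbon, C6 with C2, and C7 with C8.

Both members' barriers are counted from the separated molecules; gaps of 1.0 kcal/mol or less are left uncalled; the barriers are told in electronic energy, in the gas phase; no structure is optimised anew for either level: the geometries are those of B3LYP-D3(BJ)/def2-SVP.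

At B3LYP/def2-SVP the calculation gives 25.4 kcal/mol for the methoxy member and 27.8 kcal/mol for the 4-nitrophenyl member; the methoxy member's is the lower by 2.4 kcal/mol.

At B3LYP-D3(BJ)/def2-SVP one finds a barrier of 17.2 kcal/mol for the methoxy member and of 17.2 kcal/mol for the 4-nitrophenyl member, alike to the tenth and so too close to call.

With the change of level the methoxy member's barrier moves by -8.2 kcal/mol and the 4-nitrophenyl member's by -10.6 kcal/mol; taken as the 4-nitrophenyl member's barrier less the methoxy member's, the gap is +2.4 kcal/mol at B3LYP/def2-SVP and 0.0 kcal/mol at B3LYP-D3(BJ)/def2-SVP, a move of 2.4 kcal/mol.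

Taking the counted pairs of the class together, 533 pairs of 315 reactions, the same change of level moves a barrier by 9.3 kcal/mol in the median and a pair's gap by 0.9 kcal/mol, sizes without sign; eight of ten gaps move by 2.0 kcal/mol or less; 329 of the pairs have a gap that is called at B3LYP/def2-SVP: at B3LYP-D3(BJ)/def2-SVP the order is kept in 238 of these, turned round in 6 and too close to call in 85; this pair is one of those counted.

When a further pair of the class is taken up, the estimate of the gap at B3LYP-D3(BJ)/def2-SVP is the gap at B3LYP/def2-SVP, to within 2.0 kcal/mol in eight cases of ten; the barriers themselves move at least twice as far: 9.3 kcal/mol in the median against 0.9 kcal/mol; these numbers leave aside how near either level comes to the truth.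

With 2.4 kcal/mol, the move of this pair's gap lies beyond the 2.0 kcal/mol that eight of ten keep; the methoxy member has the lower barrier at B3LYP/def2-SVP; at B3LYP-D3(BJ)/def2-SVP the two are too close to call.

How often such an estimate holds was counted on some computed cases of the class; for further cases it may hold less often.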